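I start with what is drawn. One partner is the alkene `[CH2:2]=[C:5](C#N)C#N`, with two cyano groups on C5 and a methylene end at C2. The other partner is an azide, and I have two of them. One is `Cc1ccc(N=[N+]=[N-])cc1`, the 4-methylphenyl member. The other is `CCN=[N+]=[N-]`, the ethyl member. I write out one reaction in full: `Cc1ccc([N:1]=[N+:9]=[N-:8])cc1.N#C[C:5](C#N)=[CH2:2]>>Cc1ccc([N:1]2[N:9]=[N:8][C:5](C#N)(C#N)[CH2:2]2)cc1`. I read two new bonds off it: N1-C2 forms and N8-C5 forms. The product carries a five-membered ring. The varied group stands directly on N1, an atom that takes on a new bond. N8 is the terminal nitrogen at the other end of the chain, and it carries no group. That is the one change, and I commit to it as my starting point.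

From the structures the forecaster reasoned that the 4-methylphenyl group would conjugate with the azide. The forecaster expected this conjugation to raise the filled azide orbital toward the empty orbital of the alkene. It reasoned that the ring would also share charge as the nitrogen chain bends, and that the bending would then cost less. The forecaster concluded that the 4-methylphenyl member would have the lower barrier by a clear margin.

Unless something else is named, an energy here is an electronic energy at ωB97M-V/def2-TZVP on geometries from B3LYP-D3(BJ)/def2-SVP in the gas phase and a barrier is counted from the separated molecules. The blind forecast that the 4-methylphenyl member would have the lower barrier does not hold: the barrier in electronic energy above the separated molecules at ωB97M-V/def2-TZVP//B3LYP-D3(BJ)/def2-SVP in the gas phase for the ethyl member, 12.1 kcal/mol, is lower than that for the 4-methylphenyl member, 14.5 kcal/mol. On the size of the gap, the blind forecast of 2.0 kcal/mol for the gap by which the 4-methylphenyl member would lie below the other, both barriers taken in electronic energy above the separated molecules at ωB97M-V/def2-TZVP//B3LYP-D3(BJ)/def2-SVP in the gas phase, came out 4.4 kcal/mol too large. Set side by side, the barrier in electronic energy above the separated molecules at ωB97M-V/def2-TZVP//B3LYP-D3(BJ)/def2-SVP in the gas phase of the 4-methylphenyl member lies 2.4 kcal/mol above that of the ethyl member.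

Now I look at each transition state, one bond at a time. For how far a bond has come, the bond orders are of Wiberg's kind, in the IAO basis, at B3LYP-D3(BJ)/def2-SVP. The group stands on N1. The bond I ask about now is N1-C2, and I read its partner N8-C5 beside it. The 4-methylphenyl member shows lengths of 1.92 Å for N1-C2 and 2.39 Å for N8-C5 at the transition state of the 4-methylphenyl member. The ethyl member shows lengths of 1.90 Å for N1-C2 and 2.47 Å for N8-C5 at the transition state of the ethyl member. The two members are about the same in the N1-C2 distance, the share of its change in bond order that N1-C2 has made and the share of its change in bond order that N8-C5 has made, all at the transition state.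

I turn to N8-C5, the other new bond. N8-C5 at the transition state of the 4-methylphenyl member, 2.39 Å, is shorter than that bond at the transition state of the ethyl member, 2.47 Å. Now I compare the two new bonds inside each member. At the transition state of the 4-methylphenyl member, N1-C2 is further along than N8-C5, and N1-C2 is further along than N8-C5 at the transition state of the ethyl member. I place both saddle points on the path: the transition state is early in both members.

Where does the step end? The reaction energy in electronic energy between the separate, relaxed molecules of the two sides at ωB97M-V/def2-TZVP//B3LYP-D3(BJ)/def2-SVP in the gas phase for the ethyl member, -22.7 kcal/mol, is lower than that for the 4-methylphenyl member, -20.9 kcal/mol. I look at the barriers once more, and the barrier in electronic energy above the separated molecules at B3LYP-D3(BJ)/def2-SVP in the gas phase for the 4-methylphenyl member, 9.9 kcal/mol, is higher than that for the ethyl member, 7.4 kcal/mol.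

Does the N8-C5 distance go along with the barrier in this pair?

In this pair the lower barrier in electronic energy above the separated molecules at ωB97M-V/def2-TZVP//B3LYP-D3(BJ)/def2-SVP in the gas phase goes with the longer N8-C5 distance at the transition state.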